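`C[C:3]1=[C:1](c2c(F)c(F)c(F)c(F)c2F)[O:4][C:10](=[O:8])[C:9]1=[O:7]`

A methyl group sits on C3 and a pentafluorophenyl group on C1 in this reaction: `C[C:3]1=[C:1](c2c(F)c(F)c(F)c(F)c2F)[O:4][C:10](=[O:8])[C:9]1=[O:7]>>C[C:3]([C:1](c1c(F)c(F)c(F)c(F)c1F)=[O:4])=[C:9]=[O:7].[C-:10]#[O+:8]`. As drawn, from left to right, this step is a loss of carbon monoxide from a furan-2,3-dione to an alpha-oxoketene.

What does the reactant look like? In `C[C:3]1=[C:1](c2c(F)c(F)c(F)c(F)c2F)[O:4][C:10](=[O:8])[C:9]1=[O:7]` the atoms C3, C1, O4, C10 and C9 make up a five-membered ring. C3 and C1 share the ring's carbon-carbon double bond. O4 is the one ring oxygen, bonded to C1 and to C10. C10 and C9 are adjacent carbonyl carbons, C10 carrying O8 and C9 carrying O7, and C9 closes the ring onto C3.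

Which bonds break? Two of them, O4-C10 and C10-C9, and both belong to the same carbon. With them gone, C10 is bonded to O8 alone. That pair is `[C-:10]#[O+:8]`, drawn with a formal negative charge on C10 and a formal positive charge on O8. C10-O8, a double bond in the reactant, is drawn there as a triple bond.

What becomes of the other ring atoms? They open into the chain `C[C:3](=[C:9]=[O:7])[C:1](=[O:4])c1c(F)c(F)c(F)c(F)c1F`. O4 has C1 as its one partner, and O4-C1 rises to a double bond. C1 is now a ketone carbon. C3-C1 drops to a single bond. C9-C3 rises to a double bond. C9 is then bonded to two atoms, C3 and O7, by a double bond to each, and these three atoms form the ketene end of the chain. C3 stands between that end and the ketone, with the methyl group as its third substituent.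

The barriers told here are electronic energies, all at B3LYP-D3(BJ)/def2-SVP; the zero of every barrier is the reactant at its lowest located minimum; no structure was relaxed in a solvent model: each such model acts on the gas-phase geometries as they are. The barrier of this step is 34.5 kcal/mol in a conductor-like polarizable continuum model of acetonitrile, 36.0 kcal/mol in the SMD (solvation model based on density) continuum model of acetonitrile: the change of model shifts the barrier by +1.5 kcal/mol. Among the steps counted for the class, 368 in all, this change of model moves the barrier by +1.2 kcal/mol in the median; +0.9 kcal/mol to +1.5 kcal/mol covers eight of ten steps; this step, itself counted, lies at the upper edge of that span. Turning to a further step of this class, the class's rule gives that step's barrier in the SMD model of acetonitrile as the one in the conductor-like model of acetonitrile plus 1.2 kcal/mol, the margin being 0.3 kcal/mol, the span's greatest distance from the median; that margin is on the change of model alone. For the step at hand, 34.5 kcal/mol plus 1.2 kcal/mol gives 35.7 kcal/mol, and the calculation in the SMD model of acetonitrile has 36.0 kcal/mol; the gap, 0.3 kcal/mol, lies inside the margin; without the 1.2 kcal/mol of the rule the gap is 1.5 kcal/mol.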